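What did the forecaster have in front of it, and what was missing? It had the drawn structures, the list of bonds that change and the question asked; it had no energy, no length and no bond order. The reaction is `FC(F)(F)[C:6]([CH:4]=[CH2:9])=[CH2:5].O=C[CH:1]=[CH2:2]>>O=C[C@H:1]1[CH2:5][C:6](C(F)(F)F)=[CH:4][CH2:9][CH2:2]1`, and partner A is `[CH2:9]=[CH:4][C:6](=[CH2:5])C(F)(F)F`, which bears C4, C5, C6 and C9, and partner B is `[CH2:2]=[CH:1]C=O`, which bears C1 and C2. From the drawing alone one reads that C9-C2 forms and C5-C1 forms, that a six-membered carbon ring results, and that the aldehyde group ends on C1 and the trifluoromethyl group on C6, with C5 between them.

How did the forecast get from there to its guesses? The forecaster reasoned that the trifluoromethyl group makes its molecule electron poor. It reasoned that the enal is electron poor as well, so the pairing should be a mismatched one with a raised barrier. The forecaster thought that the exo arrangement and the s-cis shape would slow this path further. On the lengths, the forecaster argued that C2 is the carbon most depleted of electron density, so C9-C2 should be the shorter of the forming bonds. It expected C5-C1 to stay longer, since C1 carries the aldehyde group and would meet the end of the chain next to the trifluoromethyl-bearing carbon. With both contacts still long, the forecaster pictured a saddle point that should look like the starting molecules.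

What has to be known to begin with? The geometry of the saddle point, where the reacting atoms form a ring of six atoms. The optimised structure has C9-C2 measuring 2.11 Å at the transition state. On that distance, the forecast of 2.15 Å for C9-C2 was 0.04 Å too long, which counts as a hit. The other contact appears as C5-C1 measuring 2.48 Å. The forecast of 2.45 Å for C5-C1 was 0.03 Å too short, which counts as a hit.

How far have the bonds come at that point? A definition is needed here: bond orders are Wiberg bond orders in the IAO basis and charges are IAO charges, at B3LYP-D3(BJ)/def2-SVP. By that count C9-C2 has covered 42% of the way to its product bond order at the transition state, and C5-C1 has covered 26% of the way to its product bond order. For the pair, the two forming bonds have made 34% of their change in bond order on average. Where does that place the saddle point along the way? The blind forecast that the transition state would be early holds: the saddle point is early.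

What does it cost to reach this shape? For the energies, the level is ωB97M-V/def2-TZVP//B3LYP-D3(BJ)/def2-SVP in the gas phase and the energies are given in electronic energy, unless something else is named; a barrier is counted from the separated molecules. Bending the two molecules takes 16.0 kcal/mol of electronic energy to distort partner A into its transition-state shape at B3LYP-D3(BJ)/def2-SVP in the gas phase and 9.3 kcal/mol of electronic energy to distort partner B into its transition-state shape at B3LYP-D3(BJ)/def2-SVP in the gas phase. Set against this is an electronic interaction energy of -16.5 kcal/mol between the two distorted partners at the transition state at B3LYP-D3(BJ)/def2-SVP in the gas phase. How high is the barrier, and how does the answer depend on the method chosen? In the calculation, the barrier in electronic energy above the separated molecules in the gas phase, always with the saddle point and the minima on both sides as optimised at B3LYP-D3(BJ)/def2-SVP, comes to 8.9 kcal/mol at B3LYP-D3(BJ)/def2-SVP, 12.4 kcal/mol at B3LYP-D3(BJ)/def2-TZVP, 7.0 kcal/mol at PBE0-D3(BJ)/def2-SVP, 12.7 kcal/mol at ωB97X-D/def2-SVP and 15.8 kcal/mol at ωB97M-V/def2-TZVP. As to that height, the blind forecast of 22.0 kcal/mol for the barrier in electronic energy above the separated molecules at ωB97M-V/def2-TZVP//B3LYP-D3(BJ)/def2-SVP in the gas phase was 6.2 kcal/mol too high.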